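Look at the groups in `C[C:7]1=[CH:1][CH2:5][C:8](c2ccc(F)cc2)=[CH:9][CH2:4]1>>C[c:7]1[cH:1][cH:5][c:8](-c2ccc(F)cc2)[cH:9][cH:4]1.[H][H]`: a methyl group sits on C7 and a para-fluorophenyl group sits on C8. As drawn, from left to right, this step is a loss of dihydrogen from a cyclohexa-1,4-diene to an arene.

Which atoms give up hydrogen? C5 and C4, the two methylene carbons of the ring. Each of them gives up one hydrogen, H5 from C5 and H4 from C4, and keeps the other one. What stands next to these two carbons? C5 has C8 on one side, the carbon with the para-fluorophenyl group, and C1 on the other, which bears one hydrogen and no further group. C4 has C7 on one side, the carbon with the methyl group, and C9 on the other, which again bears one hydrogen and no further group. So each methylene carbon has one neighbour with a substituent and one neighbour with a hydrogen.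

Now walk round the ring: C7, C1, C5, C8, C9, C4 and back to C7, six carbons in all. The double bonds as drawn are C1-C7 and C9-C8, and the methylene carbons C5 and C4 separate them on both sides. Each of the two groups stands on one end of a drawn double bond, and neither stands on a methylene carbon.

How many bonds form and how many break? One bond forms, H5-H4, and two break, H5-C5 and C4-H4. The two hydrogens leave as one molecule, `[H][H]`, and the ring remains as `C[c:7]1[cH:1][cH:5][c:8](-c2ccc(F)cc2)[cH:9][cH:4]1`. Does the carbon skeleton change? No: the ring keeps its six carbons, the methyl group stays on C7 and the para-fluorophenyl group stays on C8. What changes in the ring is bond order. C5-C1, C5-C8, C7-C4 and C4-C9 gain double-bond character, while C1-C7 and C9-C8, the two drawn double bonds, give some of theirs up. So every one of the six ring bonds changes its order in this one step, and you can read that straight from the two structures.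

At B3LYP-D3(BJ)/def2-SVP in the gas phase: electronic energies, counted from the minimum at the reactant end of the path; a bond's progress is the share made of its change in Wiberg bond order between the path's two ends. The barrier comes to 46.5 kcal/mol, the reaction energy to -1.7 kcal/mol. At the saddle point H5-H4 measures 1.03 Å (bond order 0.43), H5-C5 measures 1.50 Å (bond order 0.46) and C4-H4 measures 1.51 Å (bond order 0.46). At the saddle point the three forming and breaking bonds have come 48% of their way on the mean; its class, 45 steps computed alike, has a median of 47%, with eight of ten from 46% to 48%: this step lies at the upper edge of that span, within a point of its end. Of these steps the half with a reaction energy of -3.4 kcal/mol or under has its saddle points at a median of 46%, the other half at 48%: in this class the bonds have come less far at the saddle points of the more downhill steps; this step is of the less downhill half. Taken class by class, 87 classes computed alike: the classes' saddle points lie at a median of 27% in the third with the most downhill median reaction energies (-107.9 kcal/mol to -31.5 kcal/mol), 39% in the middle third, 51% in the third at the uphill end (-9.5 kcal/mol to +39.7 kcal/mol); this step's class, at -3.4 kcal/mol, belongs to the last third; for related steps textbooks know this direction, the more downhill the earlier the saddle point, as the Hammond postulate. A next step of this step's class has one point to allow for around the class's median: eight of ten or more of its steps keep within that; less far the more downhill that next step is.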